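`CC[C:6]1(C)[NH:5][NH:7]1`

C6 carries a methyl group and an ethyl group, and it sits in a three-membered ring with N5 and N7, each of which bears one hydrogen. The step as drawn is `CC[C:6]1(C)[NH:5][NH:7]1>>[H]/[N:5]=[NH+:7]\[C-:6](C)CC`. C6-N5 breaks and N5-N7 rises to a double bond. The ring is gone in the open chain, in which N7 stands between N5 and C6. That chain carries a formal positive charge on N7 and a formal negative charge on C6, which keeps its methyl and ethyl groups.

From these structures alone, the negative charge on C6 would be the main cost of the step. The methyl and ethyl groups should give that charge no support. The forecaster reasoned, mistakenly, that no group on C6 could delocalize it; in fact the adjacent N5-N7 double bond spreads that charge onto N5. The forecaster pictured the positive charge on a nitrogen bearing only a hydrogen. The new double bond between the nitrogens should give limited compensation. On the forecaster's reasoning, the open form should therefore lie high above the ring. The forecaster concluded that the transition state would closely resemble this open form and would be late on the path. At that point the breaking bond should be strongly stretched and the nitrogen-nitrogen bond already shortened. The forecaster argued that no plateau or hidden second event should appear. The bond stretch and the charge reorganisation should happen together in a single stage through one saddle point. The forecaster inferred the height of the barrier from the supposedly unstabilised carbanion and the expected climb in energy.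

In what follows, unless something else is named, an energy here is an electronic energy at B3LYP-D3(BJ)/def2-SVP in the gas phase, and a barrier is counted from the minimum at the reactant end of the path. Throughout, bond orders are Wiberg bond orders in the IAO basis. The bond to follow along the path is C6-N5. At 52% of the stretch of the path in which the bonds change the electronic energy at B3LYP-D3(BJ)/def2-SVP in the gas phase is 37.0 kcal/mol above the minimum at the reactant end of the path, with C6-N5 at 1.94 Å (bond order 0.72). Where does the transition state lie? The transition state lies at 78% of the stretch of the path in which the bonds change. Looking again at C6 and N5, at 78% of the stretch of the path in which the bonds change the electronic energy at B3LYP-D3(BJ)/def2-SVP in the gas phase is 41.9 kcal/mol above the minimum at the reactant end of the path, with C6-N5 at 2.09 Å (bond order 0.53). The point at 78% of that stretch is not the path's end: its energy stands 43.3 kcal/mol above the minimum at the product end of the path. The calculation gives a reaction energy of -1.4 kcal/mol in electronic energy between the minima at the two ends of the path at B3LYP-D3(BJ)/def2-SVP in the gas phase. How high is the saddle point? The answer comes as a barrier in electronic energy above the minimum at the reactant end of the path at ωB97M-V/def2-TZVP//B3LYP-D3(BJ)/def2-SVP in the gas phase that comes to 47.1 kcal/mol. Beside it stands a barrier in electronic energy above the minimum at the reactant end of the path at B3LYP-D3(BJ)/def2-SVP in the gas phase that comes to 41.9 kcal/mol. The blind forecast of 43.0 kcal/mol for the barrier in electronic energy above the minimum at the reactant end of the path at B3LYP-D3(BJ)/def2-SVP in the gas phase was 1.1 kcal/mol too high, which counts as a hit. As for the position of the saddle point on the path, the blind forecast that the transition state would be late holds: judged by how far the bond change has come at the transition state, 77% (under 40% early, over 60% late), the transition state is late; the per cent of the stretch says where it lies on the way, which is another measure. The blind forecast that the path would run in one stage holds: along the path the bonds change in one stage. This step's reaction energy is better taken from ωB97M-V/def2-TZVP, which on the same geometries gives +7.8 kcal/mol. In electronic energy the path therefore ends above its start, not below.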